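`[CH2:4]=[CH2:9].NO[CH:7]([OH:5])[C:3](=O)O`

Start with what hangs on the atoms that react. One carbon, C7, carries a hydroxyl group, an aminooxy group bound through its oxygen, one hydrogen and a carboxylic acid group whose carbon is C3. The hydroxyl oxygen is O5 and its hydrogen is H5. The partner is ethene, with two hydrogens on each of C4 and C9 and nothing else on either carbon. The step reads `[CH2:4]=[CH2:9].NO[CH:7]([OH:5])[C:3](=O)O>>O=[C:3](O)[CH2:9][CH3:4].NO[CH:7]=[O:5]`. What is called its class here: steps of two public data sets, computed anew, whose bonds form, break and change in order between the same elements and in the same pattern as this one's. No atom carries a formal charge as drawn. Two bonds form and two break. The H5-O5 bond breaks and C4-H5 forms, so the hydrogen passes from the hydroxyl oxygen to one end of ethene. C3-C7 breaks, which takes the carboxylic acid group off C7, and C9-C3 forms, which puts that group on the other end of ethene. C9-C4 drops to a single bond, and C7-O5 rises to a double bond. At the saddle point the reacting atoms form a ring of six atoms: C4, H5, O5, C7, C3 and C9. The two oxygens on C3 take no part in any of these changes, and neither does the aminooxy group, which stays on C7 through its oxygen. Two molecules come out. One is propanoic acid, in which C4 is a methyl end bearing the former H5 and C9 is a methylene carbon bearing C3. The other keeps the aminooxy group, and its C7 now bears that group, one hydrogen and a double bond to O5, which makes it a formyl carbon. Barriers from the separated molecules, in electronic energy, in the gas phase, on geometries optimised at B3LYP-D3(BJ)/def2-SVP. 56.2 kcal/mol at B3LYP/def2-SVP, 49.4 kcal/mol at B3LYP-D3(BJ)/def2-SVP: this step's barrier moves by -6.8 kcal/mol between the two. That move has a median of -6.6 kcal/mol in its class (68 steps computed alike) and runs from -8.1 kcal/mol to -5.6 kcal/mol in eight of ten: this step lies inside that span. A next step of this class computed alike: its barrier at B3LYP/def2-SVP plus the class's median, give or take 1.5 kcal/mol, is what to expect at B3LYP-D3(BJ)/def2-SVP: it held in eight of ten or more of these steps. For this step the sum is 49.6 kcal/mol and the barrier at B3LYP-D3(BJ)/def2-SVP 49.4 kcal/mol: 0.2 kcal/mol apart, within the allowance; with nothing added the two barriers lie 6.8 kcal/mol apart; this step is itself among the 68 steps counted.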